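The forecaster saw the structures and the bonds that change; it saw no number of the calculation. It knew neither the energies nor the geometry of the saddle point. The reaction as drawn is `CS(=O)(=O)[N:6]=[N+:3]=[N-:4].FC[C:9]#[CH:1]>>CS(=O)(=O)[n:6]1[n:3][n:4][cH:1][c:9]1CF`.

The step drawn here, read from left to right, is a 1,3-dipolar cycloaddition of an azide to an alkyne.

Partner A is `CS(=O)(=O)[N:6]=[N+:3]=[N-:4]`, which bears N3, N4 and N6, and partner B is `[CH:1]#[C:9]CF`, which bears C1 and C9. In partner A the methylsulfonyl group stands on N6, and N4 is the terminal nitrogen. In partner B the fluoromethyl group stands on C9, and C1 carries the hydrogen of the triple bond. The new bonds are N6-C9 and N4-C1. The product holds a five-membered ring, and both substituents stay on it.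

Where on its path should the saddle point sit? The forecaster reasoned that a ring closure with two new bonds and nothing broken outright should release a great deal of energy. It concluded that such a closure should reach its transition state well before the middle of bond formation. Both new bonds should still be long there, and the transition state should be early.

Which of the two new bonds should be the shorter? The forecaster reasoned that the sulfonyl group would pull electron density from N6 and leave the whole azide electron-poor. It thought that the terminal nitrogen N4 would be the end that engages the alkyne. The unsubstituted carbon C1 was thought to be the more accessible and more electrophilic end of the triple bond. The forecaster judged that N6 would be a weaker donor toward C9. It expected N4-C1 to be the shorter forming bond and N6-C9 to be noticeably longer.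

How high should the climb be? The forecaster argued that the cost of bending the azide and distorting the alkyne would outweigh the early orbital gain. It guessed a single figure for that climb in enthalpy.

The calculation now takes these questions one at a time, with the geometry of the saddle point at the start. This structure has a single imaginary frequency of 420i cm-1. The path runs in one stage.

Now the contact at the sulfonyl-bearing nitrogen. The optimised structure has N6-C9 measuring 2.19 Å at the transition state. The forecast of 2.33 Å for N6-C9 is 0.14 Å longer than the calculated value and counts as a hit.

The terminal nitrogen has its own contact to the alkyne, with N4-C1 measuring 2.14 Å. The forecast of 2.20 Å for N4-C1 is 0.06 Å longer than the calculated value and counts as a hit.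

For scale, the finished ring has N6-C9 measuring 1.38 Å at the product end of the path and N4-C1 measuring 1.37 Å.

By bond order is meant the Wiberg bond order in the IAO basis, by charge the IAO charge, at B3LYP-D3(BJ)/def2-SVP. With those two measures defined, what have the contacts become at the saddle point? The computed structure carries a bond order of 0.25 for N6-C9 at the transition state and a bond order of 0.33 for N4-C1. Within the partners themselves, the same structure has a bond order of 2.14 for N3-N4 and a bond order of 2.52 for C9-C1. Set against the whole path, N6-C9 has made 21% of its change in bond order, and N4-C1 has made 24% of its change in bond order. The two forming bonds have made 23% of their change in bond order on average. The blind forecast that the transition state would be early holds: this is an early transition state.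

Does charge pass between the two molecules on the way up? At this point partner A has taken up 0.05 e of charge at the transition state, and partner B has given up 0.05 e of charge at the transition state. The frontier orbitals of the separated partners give a matching pair of figures: the gap from the HOMO of partner B to the LUMO of partner A at B3LYP-D3(BJ)/def2-SVP, 5.7 eV, is smaller than the gap from the HOMO of partner A to the LUMO of partner B at B3LYP-D3(BJ)/def2-SVP, 8.4 eV.

Energies come in at this point, and the setting, unless another is named: enthalpy, ωB97M-V/def2-TZVP//B3LYP-D3(BJ)/def2-SVP, the gas phase, with a barrier measured from the separated molecules. The whole step, from the separate molecules to the ring, comes to a -63.2 kcal/mol reaction energy at ωB97M-V/def2-TZVP//B3LYP-D3(BJ)/def2-SVP in the gas phase, in enthalpy, between the separate, relaxed molecules of the two sides.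

What does the saddle point cost in terms of its parts? Each partner is bent out of its relaxed shape there, and the two bent partners interact. The 22.2 kcal/mol of electronic energy to distort partner A, the 7.5 kcal/mol of electronic energy to distort partner B and the electronic interaction energy of -20.0 kcal/mol between them add up to the barrier of 9.7 kcal/mol in electronic energy above the separated molecules at B3LYP-D3(BJ)/def2-SVP in the gas phase.

Does a surrounding continuum move that electronic barrier? For the polar medium, the barrier, counted from the separated molecules, rises by 2.7 kcal/mol on the way from the gas phase into the SMD (solvation model based on density) continuum model of acetonitrile, at B3LYP-D3(BJ)/def2-SVP, in electronic energy. For the other medium, the barrier, counted from the separated molecules, moves by 0.8 kcal/mol on the way from the gas phase into the SMD (solvation model based on density) continuum model of toluene, at B3LYP-D3(BJ)/def2-SVP, in electronic energy: the two values count as about the same.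

That leaves the height of the climb itself, back in the gas phase and in enthalpy. Keeping the structures of the saddle point and of the minima on both sides as B3LYP-D3(BJ)/def2-SVP gave them, the barrier in enthalpy above the separated molecules in the gas phase is 10.2 kcal/mol at B3LYP-D3(BJ)/def2-SVP, 16.3 kcal/mol at B3LYP-D3(BJ)/def2-TZVP, 20.9 kcal/mol at M06-2X/def2-TZVP, 21.1 kcal/mol at ωB97X-D/def2-TZVP and 18.4 kcal/mol at ωB97M-V/def2-TZVP. The blind forecast of 22.0 kcal/mol for the barrier in enthalpy above the separated molecules at ωB97M-V/def2-TZVP//B3LYP-D3(BJ)/def2-SVP in the gas phase lies 3.6 kcal/mol over the calculated value.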